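`c1ccc(C[C@H:8]2[CH:3]=[CH:7][CH2:9]2)cc1>>c1ccc(C/[CH:8]=[CH:3]/[CH:7]=[CH2:9])cc1`

`c1cc([C@H:8]2[CH:3]=[CH:7][CH2:9]2)co1>>c1cc(/[CH:8]=[CH:3]/[CH:7]=[CH2:9])co1`

As drawn, from left to right, either reaction is an electrocyclic ring opening of a cyclobutene.

The single change between the two structures is the group on C8: the benzyl member carries a benzyl group there, the 3-furyl member a 3-furyl group. Each reactant holds a four-membered ring with one double bond. The ring atoms run C8, C3, C7, C9 and back to C8. C3 and C7 share the double bond, C9 is a methylene carbon, and C8 is a stereocentre bearing one hydrogen besides its group. In both reactions C8-C9 breaks and the ring opens; no bond forms between atoms that were unbonded. In the drawn products, C3-C7 drops to a single bond. C8-C3 rises to a double bond, and C7-C9 rises to a double bond. The varied group stands directly on C8, an atom of the breaking bond. In the benzyl member a methylene carbon links C8 to a phenyl ring; in the 3-furyl member a carbon of the furan ring is bonded to C8 itself. Each product is an open-chain diene running from C8 to a terminal methylene at C9, with the double bond at C8-C3 drawn trans and the varied group still on C8.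

Each structure is optimised at B3LYP-D3(BJ)/def2-SVP, and the harmonic frequencies are computed on it at the same level; either member's barrier starts from the reactant at its lowest located minimum; the numbers compared are barriers at B3LYP-D3(BJ)/def2-SVP in the gas phase; two barriers that lie 1.0 kcal/mol or less apart count as too close to call; a free energy here means 298.15 K and an ideal gas at 1 atm for every molecule.

In electronic energy one finds a barrier of 33.4 kcal/mol for the benzyl member and of 27.8 kcal/mol for the 3-furyl member; the 3-furyl member's is the lower by 5.6 kcal/mol.

The barriers in free energy are 31.1 kcal/mol for the benzyl member and 26.2 kcal/mol for the 3-furyl member: the 3-furyl member has the lower barrier, by 4.9 kcal/mol.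

The barriers move by -2.3 kcal/mol for the benzyl member and by -1.6 kcal/mol for the 3-furyl member between electronic energy and free energy; the gap, the 3-furyl member's barrier less the benzyl member's, goes from -5.6 kcal/mol to -4.9 kcal/mol: a move of 0.7 kcal/mol.

Across 177 counted pairs of 120 reactions in this class, barriers move by 1.7 kcal/mol in the median, gaps by 0.4 kcal/mol, each taken without its sign; in eight of ten pairs the gap moves by 0.7 kcal/mol at most; counted over the 110 pairs whose gap is called in electronic energy: the same order in free energy in 100, the other order in none, too close to call in 10; this pair is among those counted.

With a further pair of the class in view, take the gap in electronic energy as the estimate of the gap in free energy, usually to within 0.7 kcal/mol; the barriers themselves move at least twice as far: 1.7 kcal/mol in the median against 0.4 kcal/mol; how true the harmonic treatment is lies outside these numbers.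

With 0.7 kcal/mol, the move of this pair's gap lies within the allowance of 0.7 kcal/mol; the 3-furyl member has the lower barrier in electronic energy and in free energy alike: the order holds.

How often such an estimate holds was counted on some computed cases of the class; for further cases it may hold less often.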